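`CC(=O)[N-:4]/[N+:3](C)=[N:6]/C1CC1.C[CH:2]=[CH2:1]>>CC(=O)[N:4]1[N:3](C)[N:6](C2CC2)[CH2:1][C@@H:2]1C`

`CC(=O)[N-:4]/[N+:3](C)=[N:6]/C(F)(F)F.C[CH:2]=[CH2:1]>>CC(=O)[N:4]1[N:3](C)[N:6](C(F)(F)F)[CH2:1][C@@H:2]1C`

As drawn, from left to right, either reaction is a 1,3-dipolar cycloaddition of an azimine to an alkene.

Same in both: propene is the alkene, with C1 its methylene end and C2 the carbon carrying the methyl group. Also the same is the chain of three nitrogens in the other partner. N4 bears an acetyl group and the formal negative charge; the middle nitrogen, N3, bears a methyl group and the formal positive charge; N6 is joined to N3 by a double bond. The cyclopropyl member and the trifluoromethyl member make the same two new bonds: N6-C1 forms, and N4-C2 forms. N6-N3 drops to a single bond, and C1-C2 drops to a single bond. No bond is drawn as breaking. The one change is the group on N6: a cyclopropyl group in the cyclopropyl member, a trifluoromethyl group in the trifluoromethyl member. It stands directly on a reacting atom, one that takes on a new bond. Each product is a neutral five-membered ring of N4, N3, N6, C1 and C2, with the acetyl group on N4, the methyl group on N3, the varied group on N6 and the methyl group of propene on C2, drawn as a stereocentre.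

Both kinds of energy rest on the geometries computed at B3LYP-D3(BJ)/def2-SVP, and the harmonic frequencies are computed there too; a gap is called only where it is larger than 1.0 kcal/mol; both members' barriers are counted from the separated molecules; the barriers are given at B3LYP-D3(BJ)/def2-SVP, in the gas phase, all of them; a free energy here means 298.15 K and an ideal gas at 1 atm for every molecule; two freely moving molecules have become one body at the saddle point, which trades translation and rotation for vibration, and the free energy counts this trade where the electronic energy does not. Each member's transition state is the exo one; the endo paths are not compared here.

The cyclopropyl member comes to a barrier of 6.7 kcal/mol in electronic energy, the trifluoromethyl member to one of 7.9 kcal/mol; the cyclopropyl member's is the lower by 1.2 kcal/mol.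

In free energy the barrier is 22.8 kcal/mol for the cyclopropyl member and 23.1 kcal/mol for the trifluoromethyl member, a gap of 0.3 kcal/mol: too close to call.

The barriers move by +16.1 kcal/mol for the cyclopropyl member and by +15.2 kcal/mol for the trifluoromethyl member between electronic energy and free energy; the trifluoromethyl member's barrier less the cyclopropyl member's makes a gap of +1.2 kcal/mol before the change and of +0.3 kcal/mol after, a move of 0.9 kcal/mol.

With 192 pairs of 165 reactions of this class counted, a gap moves by 0.5 kcal/mol in the median where a barrier moves by 15.6 kcal/mol (sizes alone), and by 0.9 kcal/mol or less in eight pairs of ten; of the 120 pairs whose gap is called in electronic energy, the order in free energy is the same in 101, the reverse in none and too close to call in 19; the count takes in this pair too.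

Should a further pair of this class come up, what the gap is in electronic energy serves as the estimate in free energy, and eight of ten stay within 0.9 kcal/mol of that; against a gap's 0.5 kcal/mol, a barrier's own median move is 15.6 kcal/mol: twice as much or more; these numbers leave aside how near the harmonic treatment comes to the truth.

For this pair the gap's move is 0.9 kcal/mol: within the 0.9 kcal/mol that covers eight cases of ten; the cyclopropyl member has the lower barrier in electronic energy; in free energy the two are too close to call.

How often such an estimate holds was counted on some computed cases of the class; for further cases it may hold less often.

B3LYP-D3(BJ)/def2-SVP puts the electronic barriers too low: on the same geometries ωB97M-V/def2-TZVP gives 12.9 kcal/mol for the cyclopropyl member and 15.7 kcal/mol for the trifluoromethyl member. In free energy, by the same corrections as above, they become 29.0 kcal/mol for the cyclopropyl member and 30.9 kcal/mol for the trifluoromethyl member, so there the cyclopropyl member has the lower barrier.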